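The ethyl member: `CC[C@H:1]([CH:8]=[CH2:6])[N+:5](C)(C)[O-:3]>>CC/[CH:1]=[CH:8]/[CH2:6][O:3][N:5](C)C`

The phenyl member: `C[N+:5](C)([C@@H:1](c1ccccc1)[CH:8]=[CH2:6])[O-:3]>>C[N:5](C)[O:3][CH2:6]/[CH:8]=[CH:1]/c1ccccc1`

As drawn, from left to right, either reaction is a [2,3]-Meisenheimer rearrangement of an allylic amine oxide.

Same in both: N5 carries two methyl groups and a formal positive charge, and it is bonded to O3, which carries a formal negative charge. The fourth bond of N5 goes to C1. C1 also holds one hydrogen and the vinyl unit, where C8 is joined to C1 and the terminal methylene C6 is double-bonded to C8. Each reactant is one molecule, so everything here happens inside it. The drawn bond changes are the same too: C6-O3 forms and C1-N5 breaks in the same step. C6-C8 drops to a single bond. C8-C1 rises to a double bond.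

The one group that is changed is the substituent on C1: ethyl in the ethyl member, phenyl in the phenyl member. Note for later: it sits directly on a reacting atom. C1 is the carbon end of the C1-N5 bond that breaks. The group's own bonds stay as drawn.

Products: both carry no formal charges. The two methyl groups stay on N5, N5 is bonded to O3, O3 to C6, and C6 to C8. The double bond between C8 and C1 is drawn trans, with the ethyl or phenyl group on C1.

A barrier means, for both members, the height above the reactant at its lowest located minimum; the geometries come from B3LYP-D3(BJ)/def2-SVP for both levels; at 1.0 kcal/mol or less a gap counts as too close to call; the numbers compared are electronic energies in the gas phase.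

At B3LYP/def2-SVP one finds a barrier of 10.3 kcal/mol for the ethyl member and of 6.1 kcal/mol for the phenyl member: the phenyl member has the lower barrier, by 4.2 kcal/mol.

At B3LYP-D3(BJ)/def2-SVP the calculation gives 10.6 kcal/mol for the ethyl member and 6.0 kcal/mol for the phenyl member; the phenyl member's is the lower by 4.6 kcal/mol.

From B3LYP/def2-SVP to B3LYP-D3(BJ)/def2-SVP the ethyl member's barrier moves by +0.3 kcal/mol and the phenyl member's by -0.1 kcal/mol: the gap (the phenyl member's barrier less the ethyl member's) goes from -4.2 kcal/mol to -4.6 kcal/mol and so moves by 0.4 kcal/mol.

Over 196 counted pairs, made of 103 reactions of this class, the sizes of the moves have these medians: 0.6 kcal/mol for a barrier, 0.4 kcal/mol for a gap; for eight of ten gaps the move is 0.7 kcal/mol or less; taken over the 123 pairs whose gap is called at B3LYP/def2-SVP: the same order at B3LYP-D3(BJ)/def2-SVP in 101, the other order in none, too close to call in 22; the class's count takes in this pair too.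

As for a further pair of this class, the estimate of the gap at B3LYP-D3(BJ)/def2-SVP is the gap at B3LYP/def2-SVP, to within 0.7 kcal/mol in eight cases of ten; a single barrier moves further, though by less than twice as much: 0.6 kcal/mol in the median against 0.4 kcal/mol; these numbers are on the change of level alone, not on how true either level is.

This pair's own move of the gap, 0.4 kcal/mol, lies within the 0.7 kcal/mol that covers eight cases of ten; and the order stands: the lower barrier is the phenyl member's at B3LYP/def2-SVP and at B3LYP-D3(BJ)/def2-SVP.

How often such an estimate holds was counted on some computed cases of the class; for further cases it may hold less often.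

On the same geometries the more reliable ωB97M-V/def2-TZVP gives barriers of 21.1 kcal/mol for the ethyl member and 15.5 kcal/mol for the phenyl member.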